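In `C[C:2]1(C)[CH2:9][N:1](c2cccc(C#N)c2)[C:8]1=O>>C[C:2](C)=[CH2:9].N#Cc1cccc([N:1]=[C:8]=O)c1`, two bonds have to break, C2-C8 and C9-N1, and no bond forms between atoms that were apart. As drawn, from left to right, this step is a [2+2] cycloreversion of a beta-lactam to an alkene and an isocyanate. The reactant `C[C:2]1(C)[CH2:9][N:1](c2cccc(C#N)c2)[C:8]1=O` is one molecule built on a four-membered ring of one nitrogen and three carbons. C8 is the ring's carbonyl carbon and bears the oxygen. C2 is a quaternary carbon with two methyl groups, and C9 is a methylene carbon. N1 is the lactam nitrogen and bears a phenyl ring with a cyano group meta to it. C2-C8 and C9-N1 share no atom, so loss of both cuts the ring into two fragments of two ring atoms each: C2 with C9, and N1 with C8. C2-C9 rises to a double bond. N1-C8 rises to a double bond. The product side holds two molecules. The alkene `C[C:2](C)=[CH2:9]` is a hydrocarbon of four carbons, with the two methyl groups at one end of its double bond and the two hydrogens of C9 at the other. The isocyanate `N#Cc1cccc([N:1]=[C:8]=O)c1` has C8 between N1 and oxygen, with a double bond on each side of that carbon, and the cyano-bearing phenyl ring on N1. A reaction energy here is the product side's energy less the reactant side's, taken between the separate, relaxed molecules of the two sides; in this class one molecule becomes two; geometries, harmonic frequencies and energies are all computed at B3LYP-D3(BJ)/def2-SVP in the gas phase; free energies are for ideal gases at 298.15 K, each species at 1 atm; the entropy term of a correction is minus that temperature times the change of entropy, so a loss of entropy gives it a plus sign. This step's reaction energy is 20.3 kcal/mol in electronic energy and 3.1 kcal/mol in free energy: a correction of -17.2 kcal/mol. The entropy term alone comes to -14.2 kcal/mol: two molecules move and turn freely where one did, and what was vibration is now free motion; beside the entropy term stands -3.0 kcal/mol of zero-point energy and thermal enthalpy. Over all 8,900 computed steps in which one molecule becomes two, whatever their class, none larger than 27 non-hydrogen atoms, the corrections centre on a median of -15.2 kcal/mol, with four in five between -17.1 kcal/mol and -13.4 kcal/mol; a step of an unknown class can go by the rule by the count of molecules: take 15.2 kcal/mol off its electronic reaction energy, with a margin of 1.9 kcal/mol. That margin comes from the steps counted, most of which lose a small molecule, and does not hold for every class: many steps that split a molecule take off about 18 kcal/mol. -16.8 kcal/mol is the median correction of 46 counted steps of this one class; four in five of them lie from -17.9 kcal/mol to -16.2 kcal/mol; this step lies inside that range. On a further step of the class the estimate of the reaction energy in free energy is its electronic reaction energy less 16.8 kcal/mol, with a margin of 1.1 kcal/mol, and at least four in five of the counted corrections lie that near the median; such a margin covers the correction alone and says nothing of how accurate either reaction energy is. For this step the estimate by the count of molecules is 5.1 kcal/mol, the computed value 3.1 kcal/mol: 2.0 kcal/mol away, outside the count's margin of 1.9 kcal/mol. The class's rule yields 20.3 kcal/mol less 16.8 kcal/mol, that is 3.5 kcal/mol, and leaves 0.4 kcal/mol to the computed 3.1 kcal/mol: inside the class's margin of 1.1 kcal/mol; on this step the class's rule is the closer of the two.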